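`[CH2:2]=[N+:1]=[N-:3].Fc1c(F)c(F)c([C:5]#[CH:4])c(F)c1F>>Fc1c(F)c(F)c([C:5]2=[CH:4][N:3]=[N:1][CH2:2]2)c(F)c1F`

`[CH2:2]=[N+:1]=[N-:3].O=[N+]([O-])c1cccc([C:5]#[CH:4])c1>>O=[N+]([O-])c1cccc([C:5]2=[CH:4][N:3]=[N:1][CH2:2]2)c1`

The two reactions drawn here belong to one class: read from left to right, each is a 1,3-dipolar cycloaddition of a diazo compound to an alkyne.

The pentafluorophenyl member and the 3-nitrophenyl member differ at one position, the group on C5, which is pentafluorophenyl in one and 3-nitrophenyl in the other. In the pentafluorophenyl member, all five ring carbons beside the point of attachment carry fluorine. In the 3-nitrophenyl member, the nitro group stands meta to the carbon that carries C5, and the remaining ring positions carry hydrogen. In both members the changed group sits directly on C5, an atom that gains a bond. The partner in both is diazomethane, a chain of three atoms: the methylene carbon C2, the central nitrogen N1 with a formal positive charge, and the terminal nitrogen N3 with a formal negative charge. Each alkyne is terminal: C4 carries hydrogen and is joined to C5 by a triple bond. Two new bonds form, C2-C5 and N3-C4, each between an end of the diazo chain and an alkyne carbon. C2-N1 drops to a single bond, and the triple bond C5-C4 becomes a double bond; no bond breaks outright in the drawing. Each product is a five-membered ring of C2, N1, N3, C4 and C5, with a double bond between the two nitrogens, a double bond between C4 and C5, and a methylene group at C2. The aryl group stays on C5, which is bonded to C2 and C4 within the ring.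

A barrier means, for both members, the height above the separated molecules; the barriers are told at B3LYP-D3(BJ)/def2-SVP, in the gas phase, all of them; the geometries come from B3LYP-D3(BJ)/def2-SVP for both kinds of energy, the harmonic frequencies from the same level; at 1.0 kcal/mol or less a gap counts as too close to call; for the free energies every molecule counts as an ideal gas at 1 atm and 298.15 K; the free energy, unlike the electronic energy, counts that two separate molecules give up free motion to reach one saddle point.

In electronic energy, the pentafluorophenyl member has a barrier of 12.4 kcal/mol and the 3-nitrophenyl member one of 13.7 kcal/mol: the two lie 1.3 kcal/mol apart, and the pentafluorophenyl member has the lower barrier.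

For the pentafluorophenyl member the barrier in free energy is 24.7 kcal/mol, for the 3-nitrophenyl member it is 25.6 kcal/mol: the two lie 0.9 kcal/mol apart, too close to call.

With the change of the kind of energy the pentafluorophenyl member's barrier moves by +12.3 kcal/mol and the 3-nitrophenyl member's by +11.9 kcal/mol; with its sign, as the 3-nitrophenyl member's barrier less the pentafluorophenyl member's, the gap reads +1.3 kcal/mol and then +0.9 kcal/mol: a move of 0.4 kcal/mol.

Across 327 counted pairs of 313 reactions in this class, a single barrier moves by a median of 12.8 kcal/mol, the gap of a pair by a median of 0.6 kcal/mol, signs left aside; eight of ten gaps keep within 1.1 kcal/mol; the order that is called in electronic energy, in 226 pairs, stands in free energy in 196, is turned round in none and is too close to call in 30; this pair is one of those counted.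

For a further pair of this class, the gap in electronic energy stands for the gap in free energy, give or take 1.1 kcal/mol in eight cases of ten; the barriers themselves move at least twice as far: 12.8 kcal/mol in the median against 0.6 kcal/mol; these numbers leave aside how near the harmonic treatment comes to the truth.

This pair's own move of the gap, 0.4 kcal/mol, lies within the 1.1 kcal/mol of eight in ten; the order of the two is called in electronic energy and too close to call in free energy.

How often such an estimate holds was counted on some computed cases of the class; for further cases it may hold less often.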